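`CCC[C@@H:5]([CH2:6]C)[O:3][C:8](SC)=[S:9]`

A: The ring of reacting atoms at the saddle point has six members: H6, C6, C5, O3, C8 and S9. They belong to this step: `CCC[C@@H:5]([CH2:6]C)[O:3][C:8](SC)=[S:9]>>CCC/[CH:5]=[CH:6]/C.CS[C:8](=[O:3])[SH:9]`.

B: What does the drawing ask of those atoms?

A: As drawn, from left to right, this step is a Chugaev elimination. On the drawn structures, H6-S9 forms, while H6-C6 breaks and C5-O3 breaks. C6-C5 rises to a double bond, O3-C8 rises to a double bond, and C8-S9 drops to a single bond.

B: So H6 passes from C6 to S9, and one molecule splits into two?

A: Yes, into `C/C=C/CCC` and `CSC(=O)S`.

B: Where were the structures found?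

A: The saddle point and the minima on both sides were optimised at B3LYP-D3(BJ)/def2-SVP. Every other level here is a single point on those geometries.

B: What is open, then? How high is the barrier at each level, how far apart do the levels stand, and what is the reaction energy at each?

A: The setting, unless another is named: electronic energy, B3LYP-D3(BJ)/def2-SVP, the gas phase, with a barrier measured from the reactant at its lowest located minimum.

B: Give me the shifts before any barrier. Which level comes first?

A: The one that keeps the basis set. In the calculation, going from B3LYP-D3(BJ)/def2-SVP to PBE0-D3(BJ)/def2-SVP//B3LYP-D3(BJ)/def2-SVP, in electronic energy in the gas phase, raises the barrier, counted from the reactant at its lowest located minimum, by 2.7 kcal/mol.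

B: And the next, with its other basis set?

A: On those geometries, going from B3LYP-D3(BJ)/def2-SVP to M06-2X/def2-TZVP//B3LYP-D3(BJ)/def2-SVP, in electronic energy in the gas phase, raises the barrier, counted from the reactant at its lowest located minimum, by 7.8 kcal/mol.

B: The remaining level?

A: For that one, going from B3LYP-D3(BJ)/def2-SVP to ωB97X-D/6-311+G(d,p)//B3LYP-D3(BJ)/def2-SVP, in electronic energy in the gas phase, raises the barrier, counted from the reactant at its lowest located minimum, by 3.8 kcal/mol.

B: Now the barriers themselves, in that order, beginning at the geometry's own level.

A: The step carries a barrier that comes to 35.1 kcal/mol above the reactant at its lowest located minimum, in electronic energy at B3LYP-D3(BJ)/def2-SVP in the gas phase.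

B: Then the level that keeps the basis set?

A: The calculation gives a barrier that comes to 37.8 kcal/mol above the reactant at its lowest located minimum, in electronic energy at PBE0-D3(BJ)/def2-SVP//B3LYP-D3(BJ)/def2-SVP in the gas phase.

B: The next?

A: Here the step has a barrier that comes to 42.9 kcal/mol above the reactant at its lowest located minimum, in electronic energy at M06-2X/def2-TZVP//B3LYP-D3(BJ)/def2-SVP in the gas phase.

B: And the remaining one?

A: There the saddle point stands at a barrier that comes to 38.9 kcal/mol above the reactant at its lowest located minimum, in electronic energy at ωB97X-D/6-311+G(d,p)//B3LYP-D3(BJ)/def2-SVP in the gas phase.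

B: Now the reaction energies, in the same order.

A: The step starts with a reaction energy of 15.2 kcal/mol between the separate, relaxed molecules of the two sides, in electronic energy at B3LYP-D3(BJ)/def2-SVP in the gas phase. Next comes a reaction energy of 18.9 kcal/mol between the separate, relaxed molecules of the two sides, in electronic energy at PBE0-D3(BJ)/def2-SVP//B3LYP-D3(BJ)/def2-SVP in the gas phase. After it stands a reaction energy of 14.1 kcal/mol between the separate, relaxed molecules of the two sides, in electronic energy at M06-2X/def2-TZVP//B3LYP-D3(BJ)/def2-SVP in the gas phase. The series closes with a reaction energy of 13.3 kcal/mol between the separate, relaxed molecules of the two sides, in electronic energy at ωB97X-D/6-311+G(d,p)//B3LYP-D3(BJ)/def2-SVP in the gas phase.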